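Exam question: for the step `c1ccc([C:4]2=[N:5][C@@H:7](c3cccnc3)[CH2:8]2)cc1>>c1ccc([C:4](/[N:5]=[CH:7]/c2cccnc2)=[CH2:8])cc1`, which bonds change, how high is the barrier, and where on the path does the transition state lie?

Of bonds to be made between atoms not yet joined there are none; C8-C7 has to break. As drawn, C4-N5 drops to a single bond. N5-C7 rises to a double bond. C8-C4 rises to a double bond. The reactant is built on a four-membered ring. Its ring atoms, in order, are C4, N5, C7 and C8. C4 carries the phenyl group and is doubly bonded to N5. C7 carries the pyridyl group and one hydrogen. C8 is a methylene group, singly bonded to C4 and to C7. In the product the ring is gone: an open chain runs from the methylene end C8 through C4 and N5 to C7, with the phenyl group still on C4 and the pyridyl group still on C7. The two double bonds of the product stand on either side of C4-N5. C7 keeps its hydrogen and C8 keeps its two, so no hydrogen moves. The two sides are isomers: no atom is gained or lost, and no formal charge appears on either side.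

The step drawn here, read from left to right, is a four-electron ring opening of a 1-azetine.

For the energies, what follows is electronic energy at B3LYP-D3(BJ)/def2-SVP in the gas phase wherever nothing else is named, with each barrier counted from the minimum at the reactant end of the path. For the bonds, the bond orders are of Wiberg's kind, in the IAO basis.

The bond to watch along the path is C8-C7: at 1% of the stretch of the path in which the bonds change the electronic energy at B3LYP-D3(BJ)/def2-SVP in the gas phase is 10.9 kcal/mol above the minimum at the reactant end of the path, with C8-C7 at 1.72 Å (bond order 0.92).

How high is the climb? The climb comes out as a barrier in electronic energy above the minimum at the reactant end of the path at B3LYP-D3(BJ)/def2-SVP in the gas phase that comes to 27.3 kcal/mol, and right beside it stands a barrier in electronic energy above the minimum at the reactant end of the path at ωB97M-V/def2-TZVP//B3LYP-D3(BJ)/def2-SVP in the gas phase that comes to 31.3 kcal/mol.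

Where does the transition state lie? The transition state comes at 37% of the stretch of the path in which the bonds change. Judged by how far the bond changes have come, the transition state is central.

At what point does C8-C7 pass the middle of its change? C8-C7 reaches half of its change at 40% of the stretch of the path in which the bonds change. The path runs in one stage.

Then the eye goes back to C8-C7: at 98% of the stretch of the path in which the bonds change the electronic energy at B3LYP-D3(BJ)/def2-SVP in the gas phase is 8.0 kcal/mol above the minimum at the reactant end of the path, with C8-C7 at 2.58 Å (bond order 0.11).

At 98% of that stretch the path is not yet at its end: the energy there lies 15.7 kcal/mol above the minimum at the product end of the path. For the whole step the calculation finds a reaction energy of -7.7 kcal/mol in electronic energy between the minima at the two ends of the path at B3LYP-D3(BJ)/def2-SVP in the gas phase.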